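Student: When people quote the barrier of this step, which number do they mean?

Tutor: Let us begin with the bonds, reading them off the reaction as drawn: `COC(OC)/[C:8](C)=[S+:5]/[O-:7].C[C:2]#[C:3]Br>>COC(OC)[C@:8]1(C)[S:5][O:7][C:2](C)=[C:3]1Br`. Two bonds form, C8-C3 and O7-C2. C8-S5 drops to a single bond. C3-C2 is a triple bond in the alkyne and a double bond in the product. As drawn, no bond breaks. In the sulfine, C8 carries a methyl group and a dimethoxymethyl group, S5 carries a formal positive charge and O7 a formal negative one. The alkyne has a methyl group on C2 and a bromine on C3. So C8 meets the carbon with the bromine, O7 meets the carbon with the methyl group, and C8, S5, O7, C2 and C3 make up a ring of five atoms in the product, where the formal charges are gone.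

As drawn, from left to right, this step is a 1,3-dipolar cycloaddition of a sulfine (a thiocarbonyl oxide) to an alkyne. This sulfine has two forms, and this step starts from the one with the larger group on carbon across from the oxygen; its barrier and reaction energy count from that form alone.

Now to your question. Between these two ends lies one saddle point, and a barrier is the distance up to it from some chosen zero. So several things are open. How high is the saddle point? From where is it counted? What happens to the figure when the same structures are taken to another level of theory?

Let us fix a convention for the energies: energies are given in electronic energy at ωB97M-V/def2-TZVP//B3LYP-D3(BJ)/def2-SVP in the gas phase and a barrier is counted from the separated molecules, unless something else is named. For the saddle point, the calculation gives a barrier of 22.7 kcal/mol above the separated molecules, in electronic energy at ωB97M-V/def2-TZVP//B3LYP-D3(BJ)/def2-SVP in the gas phase.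

Next, the starting point. The two partners can also sit together in a complex, the minimum at the reactant end of the path, and that minimum can serve as the zero. The same saddle point then carries a barrier of 29.1 kcal/mol above the complex of the two partners, in electronic energy at ωB97M-V/def2-TZVP//B3LYP-D3(BJ)/def2-SVP in the gas phase. How far apart do the two zeros lie? Counted from the complex of the two partners the barrier in electronic energy at B3LYP-D3(BJ)/def2-SVP in the gas phase is 9.6 kcal/mol higher than counted from the separated molecules. The depth of the complex is no sharp number here: in a double-zeta basis close partners borrow each other's basis functions, and that lowers both the complex and the transition state by a few kcal/mol against the separated molecules.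

Let us turn to the level of theory, and keep every structure as it is. With the saddle point and the minima on both sides kept as optimised at B3LYP-D3(BJ)/def2-SVP, the barrier in electronic energy above the separated molecules in the gas phase comes to 12.3 kcal/mol at B3LYP-D3(BJ)/def2-SVP, 12.1 kcal/mol at B3LYP-D3(BJ)/6-31G(d), 13.0 kcal/mol at PBE0-D3(BJ)/def2-SVP, 20.4 kcal/mol at PBE0-D3(BJ)/def2-TZVP and 22.7 kcal/mol at ωB97M-V/def2-TZVP. Each of these can be set against the level that produced the geometries, one at a time. Going from B3LYP-D3(BJ)/def2-SVP to B3LYP-D3(BJ)/6-31G(d)//B3LYP-D3(BJ)/def2-SVP, in electronic energy in the gas phase, moves the barrier, counted from the separated molecules, by 0.2 kcal/mol: the two values count as about the same. Next, going from B3LYP-D3(BJ)/def2-SVP to PBE0-D3(BJ)/def2-SVP//B3LYP-D3(BJ)/def2-SVP, in electronic energy in the gas phase, moves the barrier, counted from the separated molecules, by 0.7 kcal/mol: the two values count as about the same. Then, going from B3LYP-D3(BJ)/def2-SVP to PBE0-D3(BJ)/def2-TZVP//B3LYP-D3(BJ)/def2-SVP, in electronic energy in the gas phase, raises the barrier, counted from the separated molecules, by 8.1 kcal/mol.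

Where does all this lead? The path ends in the ring `COC(OC)[C@]1(C)SOC(C)=C1Br`. The step shows a reaction energy that comes to -49.8 kcal/mol between the minima at the two ends of the path, in electronic energy at ωB97M-V/def2-TZVP//B3LYP-D3(BJ)/def2-SVP in the gas phase. The same path shows a reaction energy that comes to -56.9 kcal/mol between the minima at the two ends of the path, in electronic energy at B3LYP-D3(BJ)/def2-SVP in the gas phase.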